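Two bonds have to be made in `Br[C:1]#[N+:2][O-:6].CC(C)(C)C(=O)[CH:9]=[CH2:4]>>CC(C)(C)C(=O)[C@@H:9]1[O:6][N:2]=[C:1](Br)[CH2:4]1`: C1-C4 and O6-C9. No bond breaks. On the left, C1 carries the bromine and is joined by a triple bond to N2, which in turn holds O6. The drawing places a formal positive charge on N2 and a formal negative charge on O6. The other partner is an enone: C4 is the terminal methylene carbon of the double bond C4-C9, and C9 carries the carbonyl group, whose far side bears a tert-butyl group.

The chain of C1, N2 and O6 has two ends, C1 and O6, and each end takes one alkene carbon. C1 bonds to the methylene end C4, and O6 bonds to C9, the carbon next to the carbonyl group. The drawn product thus places the ring oxygen on the acyl-bearing carbon. C4-C9 drops to a single bond, while C1-N2, triple on the left, is a double bond on the right. O6-N2 is drawn as a single bond on both sides.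

The product holds a ring of five atoms, in the sequence C1, N2, O6, C9, C4, and it bears no formal charge. The bromine stays on C1, and the carbonyl and tert-butyl groups stand outside the ring. C9 is a stereocentre, with hydrogen, O6, C4 and the carbonyl carbon as its four substituents. At the saddle point the reacting atoms form a ring of five atoms, and the enone's carbonyl group lies s-cis to the reacting double bond C4-C9. How high does that saddle point stand?

Each number in a solvent rests on single points at the gas-phase geometries, in electronic energy at B3LYP-D3(BJ)/def2-SVP, and is set against the gas phase; the barrier is counted from the complex of the two partners; up to 0.5 kcal/mol counts as about the same. The calculation gives a barrier of 8.9 kcal/mol in the gas phase. For acetonitrile, the conductor-like model raises the barrier by 0.1 kcal/mol; SMD lowers it by 0.8 kcal/mol: the first counts as about the same as in the gas phase. For toluene, the conductor-like model leaves the barrier unchanged to the tenth of a kcal/mol; SMD lowers it by 0.7 kcal/mol: the first counts as about the same as in the gas phase. Between the two solvents in the conductor-like model the barrier differs by 0.1 kcal/mol, which counts as about the same. By charge is meant the IAO charge. The labelled atoms are C1, the carbon bearing bromine; N2; O6; C4, the methylene end; and C9, the carbon bearing the carbonyl group; at them C1-C4 and O6-C9 form, C4-C9 drops to a single bond, and C1-N2 is drawn triple on the left and double on the right. At the transition state the labelled atoms bear 0.19 e less charge, signs aside, than at the reactant end of the path. Take 100 steps computed alike whose labelled atoms bear over 0.10 e less charge, signs aside, at the transition state: acetonitrile in the conductor-like model lowers the barrier in 31 of them, leaves it about the same in 36 and raises it in 33; this step is among the 36 with about the same barrier; in SMD acetonitrile lowers this step's barrier.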